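I read the groups off the drawing before anything else. The reactant is `C[C:7]([C:5](=O)[C:4](=O)O)=[CH2:8]`. C7 carries a methyl group, the terminal methylene C8 through a double bond, and the ketone carbon C5. C5 bears its own oxygen and is bonded to C4. C4 is the carbon of the carboxylic acid group. The product is `C[C:7]1([C:4](=O)O)[C:5](=O)[CH2:8]1`. There C7, C5 and C8 make a ring of three carbons, C5 keeps its oxygen, and C7 holds both the methyl group and the acid group.

Now I list the bonds. C4-C7 forms. C5-C8 forms. C4-C5 breaks. C7-C8 drops to a single bond. The reacting atoms C4, C5, C7 and C8 make a ring of four atoms at the saddle point. So the acid carbon changes its partner from C5 to C7, and a small ring closes beside it.

What would one expect from the drawings alone? The forecaster reasoned that the reactant is a conjugated enone at ease with itself. It thought that the product, a ketone within a ring of three, should lie above the reactant, and that the transition state should lie above both. The forecaster judged the acid group a poor migrating group. On the two forming bonds, the forecaster argued that the shift of the acid group should be the more developed event. It reasoned that C4 would have to bridge C5 and C7 before C5 could reach C8. The new bond to C4 was therefore expected to be the tighter of the two, and the ring closure was expected to be long.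

I turn to the geometry at the saddle point. The calculation gives C4-C7 at 2.21 Å and C5-C8 at 1.66 Å and C4-C5 at 1.86 Å at the transition state. On the bond to the acid carbon: the forecast of 2.05 Å for C4-C7 is 0.16 Å shorter than the calculated value. On the ring-closing bond: the forecast of 2.25 Å for C5-C8 is 0.59 Å longer than the calculated value.

Lengths alone do not tell me each bond's share of its change. For that I need bond orders, and a word on what they mean: the bond orders are of Wiberg's kind, in the IAO basis and the charges are IAO charges, at B3LYP-D3(BJ)/def2-SVP on the data set's geometries. The calculation finds that C5-C8 has made 69% of its change in bond order at the transition state, and C4-C5 has made 51% of its change in bond order. For the remaining bond, C4-C7 has made 25% of its change in bond order. The old double bond shows a bond order of 1.14 for C7-C8. On the two forming bonds: the blind forecast that C4-C7 would be further along than C5-C8 at the transition state does not hold: at the transition state, C4-C7 is less advanced than C5-C8. Where does the saddle point stand between the two sides? The calculation finds that the three forming and breaking bonds have made 48% of their change in bond order on average at the transition state, and the saddle point is central.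

Where does the charge sit in this ring of four? The calculation puts a charge of -0.31 e on C8 at the transition state and a charge of 0.47 e on C4.

Only now do I ask how high. A word on convention comes with that: energies are given in electronic energy at B3LYP-D3/TZVP in the gas phase, unless something else is named, and a barrier is counted from the reactant as the data set optimised it on its own. The energies are the RGD1 data set's own, at B3LYP-D3/TZVP; the set assigned the saddle point to this reaction with a trained classifier and reports no path followed from it at a DFT level; bond orders and charges are ours, at B3LYP-D3(BJ)/def2-SVP on the data set's geometries. The calculation gives an 88.4 kcal/mol barrier in electronic energy at B3LYP-D3/TZVP in the gas phase (above the reactant as the data set optimised it on its own). On the height: the blind forecast of 58.0 kcal/mol for the barrier in electronic energy at B3LYP-D3/TZVP in the gas phase (above the reactant as the data set optimised it on its own) lies 30.4 kcal/mol under the calculated value. How do the two sides compare? The calculation gives a reaction energy in electronic energy at B3LYP-D3/TZVP in the gas phase (between the molecules of the two sides, each as the data set optimised it on its own) that comes to 14.7 kcal/mol. For the way back, the calculation gives a reverse barrier of 73.7 kcal/mol in electronic energy at B3LYP-D3/TZVP in the gas phase (above the product as the data set optimised it on its own).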